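`CCC[C:8]1=[C:1](OC)[CH2:6][C:2](=O)[O:3][CH2:9]1`

Start with what you can see. A propyl group sits on C8 and a methoxy group on C1, and these two carbons share the double bond of a six-membered ring. Next to C1 stands the methylene carbon C6, which is bonded to the carbonyl carbon C2. C2 is bonded to the ring oxygen O3, O3 to the other methylene carbon C9, and C9 to C8.

Here is the step as drawn: `CCC[C:8]1=[C:1](OC)[CH2:6][C:2](=O)[O:3][CH2:9]1>>CCC[C:8]([C:1](OC)=[CH2:6])=[CH2:9].O=[C:2]=[O:3]`.

As drawn, from left to right, this step is a retro-hetero-Diels-Alder loss of carbon dioxide from a 3,6-dihydro-2-pyranone to a diene.

Which bonds change? C6-C2 and C9-O3 break. C6-C1, C8-C9 and O3-C2 rise to a double bond, and C1-C8 drops to a single bond.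

What barrier would you expect from the structures alone? The forecaster reasoned that both ring bonds would have to be largely broken before the diene and carbon dioxide could pay back any energy. The forecaster judged that the methoxy group would ease the barrier somewhat and that the propyl group would do so by less. It thought neither group strong enough to force an ionic fragmentation.

And the overall balance? The forecaster reasoned that two strong bonds would be traded for a carbon-carbon pi bond and a very strong carbon-oxygen pi bond, and that diene conjugation would add to the gain. It expected a downhill balance in electronic energy.

How high is the climb, then? What follows is electronic energy at ωB97M-V/def2-TZVP on geometries from B3LYP-D3(BJ)/def2-SVP in the gas phase wherever nothing else is named, with each barrier counted from the reactant at its lowest located minimum. For the saddle point, the calculation finds a barrier of 33.6 kcal/mol in electronic energy above the reactant at its lowest located minimum at ωB97M-V/def2-TZVP//B3LYP-D3(BJ)/def2-SVP in the gas phase. The blind forecast of 41.0 kcal/mol for the barrier in electronic energy above the reactant at its lowest located minimum at ωB97M-V/def2-TZVP//B3LYP-D3(BJ)/def2-SVP in the gas phase came out 7.4 kcal/mol too high.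

Now keep the saddle point and change the kind of energy. Zero-point energy brings a barrier of 32.0 kcal/mol in electronic energy with zero-point energy above the reactant at its lowest located minimum at ωB97M-V/def2-TZVP//B3LYP-D3(BJ)/def2-SVP in the gas phase. Enthalpy gives a barrier of 31.8 kcal/mol in enthalpy above the reactant at its lowest located minimum at ωB97M-V/def2-TZVP//B3LYP-D3(BJ)/def2-SVP in the gas phase. Harmonic free energy gives a barrier of 32.9 kcal/mol in free energy (harmonic, 1 atm) above the reactant at its lowest located minimum at ωB97M-V/def2-TZVP//B3LYP-D3(BJ)/def2-SVP in the gas phase, and the low modes after Grimme give a barrier of 32.5 kcal/mol in free energy (low modes after Grimme, 1 atm) above the reactant at its lowest located minimum at ωB97M-V/def2-TZVP//B3LYP-D3(BJ)/def2-SVP in the gas phase.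

What about the standard state? The standard state of a free energy for a dissolved species is the reference concentration at which that species is counted. On that footing, the harmonic treatment gives a barrier of 32.9 kcal/mol in free energy (harmonic, 1 M) above the reactant at its lowest located minimum at ωB97M-V/def2-TZVP//B3LYP-D3(BJ)/def2-SVP in the gas phase. The Grimme treatment gives a barrier of 32.5 kcal/mol in free energy (low modes after Grimme, 1 M) above the reactant at its lowest located minimum at ωB97M-V/def2-TZVP//B3LYP-D3(BJ)/def2-SVP in the gas phase.

What do other levels make of the same structures? Keeping the structures of the saddle point and of the minima on both sides as B3LYP-D3(BJ)/def2-SVP gave them, the barrier in electronic energy above the reactant at its lowest located minimum in the gas phase is 29.4 kcal/mol at B3LYP-D3(BJ)/def2-SVP, 28.4 kcal/mol at B3LYP-D3(BJ)/6-31G(d), 34.8 kcal/mol at M06-2X/6-311+G(d,p), 31.7 kcal/mol at PBE0-D3(BJ)/def2-TZVP and 33.6 kcal/mol at ωB97M-V/def2-TZVP. In electronic energy in the gas phase, the change from B3LYP-D3(BJ)/def2-SVP to M06-2X/6-311+G(d,p)//B3LYP-D3(BJ)/def2-SVP raises the barrier, counted from the reactant at its lowest located minimum, by 5.4 kcal/mol. Likewise, in electronic energy in the gas phase, the change from B3LYP-D3(BJ)/def2-SVP to PBE0-D3(BJ)/def2-TZVP//B3LYP-D3(BJ)/def2-SVP raises the barrier, counted from the reactant at its lowest located minimum, by 2.2 kcal/mol.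

Last, what does a surrounding continuum do? Going from the gas phase to a conductor-like polarizable continuum model of toluene at B3LYP-D3(BJ)/def2-SVP, in electronic energy, lowers the barrier, counted from the reactant at its lowest located minimum, by 2.5 kcal/mol, while going from the gas phase to the SMD (solvation model based on density) continuum model of toluene at B3LYP-D3(BJ)/def2-SVP, in electronic energy, lowers the barrier, counted from the reactant at its lowest located minimum, by 1.4 kcal/mol. For the other medium, going from the gas phase to a conductor-like polarizable continuum model of acetonitrile at B3LYP-D3(BJ)/def2-SVP, in electronic energy, lowers the barrier, counted from the reactant at its lowest located minimum, by 4.7 kcal/mol, while going from the gas phase to the SMD (solvation model based on density) continuum model of acetonitrile at B3LYP-D3(BJ)/def2-SVP, in electronic energy, lowers the barrier, counted from the reactant at its lowest located minimum, by 3.5 kcal/mol.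

Where does the step lead? The path shows a reaction energy in electronic energy between the minima at the two ends of the path at ωB97M-V/def2-TZVP//B3LYP-D3(BJ)/def2-SVP in the gas phase that comes to -4.7 kcal/mol. The calculation also has a reaction energy in electronic energy between the minima at the two ends of the path at B3LYP-D3(BJ)/def2-SVP in the gas phase that comes to -5.0 kcal/mol. The step ends with a reaction energy in electronic energy between the separate, relaxed molecules of the two sides at ωB97M-V/def2-TZVP//B3LYP-D3(BJ)/def2-SVP in the gas phase that comes to -0.8 kcal/mol. The blind forecast of -12.0 kcal/mol for the reaction energy in electronic energy between the separate, relaxed molecules of the two sides at ωB97M-V/def2-TZVP//B3LYP-D3(BJ)/def2-SVP in the gas phase came out 11.2 kcal/mol too low.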